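`[N-:2]=[N+:7]=[O:5].CC(C)O[CH:8]=[CH2:9]`

A ring of five atoms, N2, N7, O5, C9 and C8, holds every bond change in `[N-:2]=[N+:7]=[O:5].CC(C)O[CH:8]=[CH2:9]>>CC(C)O[C@@H:8]1[N:2]=[N:7][O:5][CH2:9]1`. Nitrous oxide is drawn as a chain of three atoms: terminal N2 carries the formal negative charge, central N7 carries the formal positive charge, and terminal O5 is doubly bonded to N7. The other molecule is isopropyl vinyl ether. Its alkene carbon C8 bears one hydrogen and the ether oxygen, which in turn carries the isopropyl group, while C9 is the unsubstituted methylene end. Two bonds form: O5-C9 joins the oxygen end of the chain to the methylene end, and N2-C8 joins the nitrogen end to the oxygen-bearing carbon. In the same step C9-C8 drops to a single bond and O5-N7 drops to a single bond; no bond breaks. The product is a new five-membered ring in which C8 now bears N2 and C9 now bears O5, and the formal charges on N2 and N7 are gone.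

For this reaction's class there is a card (the numbers of one class's reactions, counted together), made from 33 reactions that we computed ourselves; as drawn, each is a 1,3-dipolar cycloaddition of nitrous oxide to an alkene; they all pair nitrous oxide with N-allylmaleimide, or a monosubstituted or 1,1-disubstituted alkene; for each the path counted is the one that bonds the substituted carbon of the alkene to the nitrogen end of the dipole. A barrier counts from the separated molecules; all energies are electronic, at ωB97M-V/def2-TZVP//B3LYP-D3(BJ)/def2-SVP in the gas phase. Eight of ten barriers of the card lie between 27.2 kcal/mol and 31.8 kcal/mol; the median is 28.8 kcal/mol. Estimating each member by the median of all the others gives a mean absolute error of 1.6 kcal/mol, and 73% of the members come out within two kcal/mol. For this reaction, left out of the count, the card says 28.8 kcal/mol. The calculation on this reaction itself puts the barrier at 31.7 kcal/mol. That lies at the upper edge of the span of the card's middle eight tenths, within 0.1 kcal/mol of that end. The estimate stands 2.9 kcal/mol too low, which is larger than the 1.6 kcal/mol that the card errs by on the mean. At the saddle point, the card has O5-C9 between 1.97 Å and 2.07 Å in eight of ten reactions and estimates 2.02 Å; calculated: 2.01 Å; the card has N2-C8 between 2.02 Å and 2.07 Å in eight of ten reactions and estimates 2.05 Å; calculated: 2.05 Å.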